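On seeing `C[C:2](C)=[CH:5]F.N#Cc1cccc([C:1](=[O:9])[O:4][OH:10])c1>>C[C:2]1(C)[C@@H:5](F)[O:10]1.N#Cc1cccc([C:1]([OH:9])=[O:4])c1`, the forecaster thought of one movement in which all the changing bonds shift at once. The step drawn here, read from left to right, is an epoxidation of an alkene by a peracid (the Prilezhaev reaction). The forecaster reasoned that the two methyl groups would let C2 carry the partial positive charge as the oxygen came near. It expected the fluorine on C5 to pull electron density away and to leave C5 the more open, more electron-poor end. O10 should therefore sit closer to C5 than to C2. The forecaster assumed that the transfer of H10 would be partial, with H10 still largely on O10 and the forming H10-O9 contact trailing the carbon-oxygen bonds slightly. For the barrier, the forecaster argued that the cyano group should make the peracid a better electrophile. The fluorine on the alkene was expected to weaken the nucleophilicity of the double bond and to cancel that gain roughly evenly. Two molecules combining into one should add an entropic penalty to the free energy, on top of the electronic barrier. The forecaster concluded that the transition state would be central, with O10-O4 considerably stretched and the new carbon-oxygen bonds partly formed.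

Partner A is `C[C:2](C)=[CH:5]F`, which bears C2 and C5, and partner B is `N#Cc1cccc([C:1](=[O:9])[O:4][OH:10])c1`, which bears C1, O4, H10, O9 and O10. At O10 the new bonds C2-O10 and C5-O10 form. The optimised saddle point has C2-O10 measuring 2.17 Å at the transition state, and the path ends on C2-O10 measuring 1.47 Å at the product end of the path. For the bond at C5 the path ends with C5-O10 measuring 1.39 Å, and the saddle point has C5-O10 measuring 2.10 Å at the transition state. The forecast of 2.02 Å for C5-O10 came out 0.08 Å too short, which counts as a hit. H10 begins on O10, with O10-H10 measuring 0.99 Å at the reactant end of the path, and the saddle point has O10-H10 measuring 1.00 Å at the transition state. On the side of O9, the path closes with H10-O9 measuring 0.99 Å at the product end of the path, and the saddle point has H10-O9 measuring 1.66 Å at the transition state. The forecast of 1.50 Å for H10-O9 came out 0.16 Å too short. The link between O10 and O4 runs from O10-O4 measuring 1.42 Å at the reactant end of the path to O10-O4 measuring 1.80 Å at the transition state.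

Charges are IAO charges and bond orders are Wiberg bond orders in the IAO basis, at B3LYP-D3(BJ)/def2-SVP. The bond order of C2-O10 at the transition state, 0.23, and that of C5-O10, 0.27, are about the same, and the bond order of O10-H10 at the transition state, 0.73, is larger than that of O10-O4, 0.54. On O4 the charge runs from -0.16 e on O4 at the reactant end of the path to -0.33 e on O4 at the transition state. C5-O10 has covered 27% of the way to its product bond order, and O10-O4 has covered 44% of the way to its product bond order. H10-O9 has covered 12% of the way to its product bond order, and O10-H10 has covered 7% of the way to its product bond order. On average the several forming and breaking bonds stand at 23% of their change in bond order. The blind forecast that the transition state would be central does not hold: this is an early transition state. Along the path the bonds change in one stage, and along the path H10-O9 and O10-H10 change together.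

What remains is the cost of reaching this structure. Energies are given in free energy (low modes after Grimme, 1 M) at ωB97M-V/def2-TZVP//B3LYP-D3(BJ)/def2-SVP in the gas phase, unless something else is named, and a barrier is counted from the separated molecules. Of the two orbital pairings, the gap from the HOMO of partner A to the LUMO of partner B at B3LYP-D3(BJ)/def2-SVP, 4.0 eV, is smaller than the gap from the HOMO of partner B to the LUMO of partner A at B3LYP-D3(BJ)/def2-SVP, 8.5 eV. Reaching the saddle point deforms both molecules: the electronic distortion energy of partner A at B3LYP-D3(BJ)/def2-SVP in the gas phase, 1.5 kcal/mol, is smaller than that of partner B, 23.9 kcal/mol. Against this cost stands an electronic interaction energy of -17.4 kcal/mol between the two distorted partners at the transition state at B3LYP-D3(BJ)/def2-SVP in the gas phase. The electronic profile of the step has a barrier in electronic energy above the separated molecules at B3LYP-D3(BJ)/def2-SVP in the gas phase that comes to 8.1 kcal/mol. Across the whole step the calculation gives a reaction energy of -57.2 kcal/mol in free energy (low modes after Grimme, 1 M) between the separate, relaxed molecules of the two sides at ωB97M-V/def2-TZVP//B3LYP-D3(BJ)/def2-SVP in the gas phase. The free-energy barrier comes next. With the saddle point and the minima on both sides kept as optimised at B3LYP-D3(BJ)/def2-SVP, the barrier in free energy (low modes after Grimme, 1 M) above the separated molecules in the gas phase comes to 18.7 kcal/mol at B3LYP-D3(BJ)/def2-SVP, 17.3 kcal/mol at B3LYP-D3(BJ)/6-31G(d), 23.6 kcal/mol at PBE0-D3(BJ)/def2-TZVP, 27.2 kcal/mol at ωB97X-D/6-311+G(d,p) and 29.4 kcal/mol at ωB97M-V/def2-TZVP. The blind forecast of 24.5 kcal/mol for the barrier in free energy (low modes after Grimme, 1 M) above the separated molecules at ωB97M-V/def2-TZVP//B3LYP-D3(BJ)/def2-SVP in the gas phase came out 4.9 kcal/mol too low.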